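A: Here is the step as drawn: `Cc1cc(C)[c:7]([O-:6])c(-n2c(N)nc3ccccc32)c1.[CH3:3][Br:4]>>Cc1cc(C)[c:7]([O:6][CH3:3])c(-n2c(N)nc3ccccc32)c1.[Br-:4]`. On the left, O6 carries the negative charge and sits on the ring carbon C7. One ring neighbour of C7 bears a methyl group; the other bears a nitrogen of a fused ring system that also carries an amino group. C3 is a methyl carbon bonded to Br4.

B: And which bonds change between the two sides?

A: O6-C3 forms and C3-Br4 breaks, and on the right Br4 stands alone as the bromide anion.

In kind, the step is an SN2 attack on an alkyl halide by an aryloxide.

B: Then the open questions. How high is the barrier at the saddle point? Which kind of energy are we quoting, and from which zero do we count it?

A: Take the convention for the numbers: barriers are measured from the separated molecules and given as gas-phase electronic energy, where nothing else is named. The neural network potential OrbMol v2 gave energies and geometries alike. The step has an 8.6 kcal/mol barrier, in electronic energy, above the separated molecules. Only one starting conformer was followed.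

B: That is the bare electronic figure. Which kind of energy comes next, and how are its soft vibrations treated?

A: Free energy comes next, with low modes after Grimme: each vibration's entropy lies between that of a harmonic oscillator and that of a free rotor, the softer vibration standing closer to the rotor, while zero-point energy and enthalpy stay harmonic. The same saddle point then has a 21.1 kcal/mol barrier, in free energy (298 K, 1 atm, low modes after Grimme), above the separated molecules. Free energy in place of electronic energy raises the barrier, counted from the separated molecules, by 12.5 kcal/mol. Most of that rise is the price of joining two freely moving molecules into one.

B: Now the zero. What happens if the two partners are counted as one bound species at the minimum on the reactant side?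

A: The step then has a 17.1 kcal/mol barrier, in electronic energy, above the complex of the two partners. Counted from the complex of the two partners the barrier in electronic energy is 8.5 kcal/mol higher than counted from the separated molecules.

B: And the free energy on that count?

A: The same saddle point has a 19.7 kcal/mol barrier, in free energy, above the complex of the two partners. The potential learned to reproduce ωB97M-V/def2-TZVPD energies and forces.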